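`Cl[C:9]#[N+:7][O-:8].O=C1CCC[C:2](Cl)=[CH:5]1`

Start with the bonds, and keep your eye on the labels. On path 2, C9-C2 forms and O8-C5 forms. On path 1, C9-C5 forms and O8-C2 forms. You see the fork at once: the same two molecules, the same two ends on each of them, paired one way or the other way round.

Who are the partners? One is `Cl[C:9]#[N+:7][O-:8]`, a chain of three reacting atoms, with a chlorine on C9, a formal positive charge on N7 and a formal negative charge on O8. The other is `O=C1CCC[C:2](Cl)=[CH:5]1`, a ring of six carbon atoms with a ketone group. Its double bond runs between C2, which bears a chlorine, and C5, which bears a hydrogen and is bonded to the carbonyl carbon.

Now draw both outcomes. Path 2 leads to `O=C1CCC[C@:2]2(Cl)[C:9](Cl)=[N:7][O:8][C@H:5]12`, where C9 is attached to the carbon with the chlorine and O8 to the carbon next to the carbonyl group. Path 1 leads to `O=C1CCC[C@:2]2(Cl)[O:8][N:7]=[C:9](Cl)[C@H:5]12`, where O8 and the chlorine share C2, and C9 is attached to C5. In both drawings the triple bond C9-N7 has become a double bond, and the double bond of the ring has become a single bond. In both, the reacting atoms form a ring of five atoms at the transition state.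

What do you want to know? How far has each new bond come at each transition state? How high is each barrier? How does the energy of the two products compare?

Take the bonds to begin with, and note a convention: bond orders are Wiberg bond orders in the IAO basis, at B3LYP-D3(BJ)/def2-SVP. For path 2 the calculation finds that C9-C2 has made 30% of its change in bond order at the transition state of path 2, and that O8-C5 has made 22% of its change in bond order. Turn to path 1, where C9-C5 has made 26% of its change in bond order at the transition state of path 1, and O8-C2 has made 19% of its change in bond order. Where on the way from reactants to products do these saddle points lie? By the computed bond orders, the transition state is early in both paths. Set side by side, the two paths are about the same in the mean share of their change in bond order that the two forming bonds have made and the synchronicity, all at the transition state.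

Now you need energies, and again a convention comes along with them: unless something else is named, an energy here is an electronic energy at ωB97M-V/def2-TZVP on geometries from B3LYP-D3(BJ)/def2-SVP in the gas phase, and a barrier is counted from the separated molecules. How do the barriers compare? In the calculation, going from path 1 to path 2 raises the barrier in electronic energy above the separated molecules at ωB97M-V/def2-TZVP//B3LYP-D3(BJ)/def2-SVP in the gas phase by 4.8 kcal/mol, from 8.2 kcal/mol to 13.0 kcal/mol. That gives you the verdict: path 1 is favoured over path 2, of the paths computed.

What about the products? Here the computed result is that the reaction energy in electronic energy between the separate, relaxed molecules of the two sides at ωB97M-V/def2-TZVP//B3LYP-D3(BJ)/def2-SVP in the gas phase on path 1, -57.3 kcal/mol, is lower than that on path 2, -50.6 kcal/mol.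

One more question remains for you. What do the barriers look like at the level at which the geometries themselves were optimised? There, the barrier in electronic energy above the separated molecules at B3LYP-D3(BJ)/def2-SVP in the gas phase on path 2, 7.3 kcal/mol, is higher than that on path 1, 3.5 kcal/mol.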